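Let us start with what stands on the board. The diene is `Cl/[CH:1]=[CH:2]/[CH:5]=[CH2:6]`: four carbons in a row, C1, C2, C5 and C6, with a chlorine on the terminal carbon C1 and a plain methylene end at C6. Its partner is `CN1C(=O)[CH:3]=[CH:9]C1=O`, a ring of five atoms in which the double bond C3-C9 sits between two carbonyl groups, and these are tied together through a nitrogen that bears a methyl group. The two ends of that double bond look alike as drawn; the two ends of the diene do not.

What has to happen is plain from the drawing. C6-C3 forms and C1-C9 forms. C6-C5 drops to a single bond, C2-C1 drops to a single bond, and C3-C9 drops to a single bond. C5-C2 rises to a double bond. At the saddle point the reacting atoms make a ring of six atoms. We write it out once for the exo path: `Cl/[CH:1]=[CH:2]/[CH:5]=[CH2:6].CN1C(=O)[CH:3]=[CH:9]C1=O>>CN1C(=O)[C@H:3]2[CH2:6][CH:5]=[CH:2][C@H:1](Cl)[C@H:9]2C1=O`.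

Now the fork. Both paths change the very same bonds, and we tell them apart by name only: exo and endo. The exo path ends in `CN1C(=O)[C@H:9]2[C@H:3]([CH2:6][CH:5]=[CH:2][C@@H:1]2Cl)C1=O`, the endo path in `CN1C(=O)[C@@H:9]2[C@H:1](Cl)[CH:2]=[CH:5][CH2:6][C@@H:3]2C1=O`. The two products differ in the configuration at the chlorine-bearing carbon C1 relative to the ring-fusion carbons C3 and C9.

What would one say with the structures alone? The forecaster reasoned that in the endo arrangement the imide's carbonyl carbons could overlap with the inner diene carbons. It thought that the chlorine and the neighbouring carbonyl oxygen would come into a stabilising contact there. The forecaster argued that the exo arrangement would lose these contacts and would get nothing worth counting in return. It reasoned that a treatment which captures attraction between nearby groups should reward the compact endo saddle point. The forecaster expected that the endo path would have the lower barrier, by a gap that it thought typical for a cyclic imide with a monosubstituted diene.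

Before any energy goes on the board we fix the convention: barriers are counted from the separated molecules; unless something else is named they are given in electronic energy, in the gas phase, at ωB97M-V/def2-TZVP//B3LYP-D3(BJ)/def2-SVP. On the ordering of the two barriers, the blind forecast that the endo path would have the lower barrier holds: the barrier in electronic energy above the separated molecules at ωB97M-V/def2-TZVP//B3LYP-D3(BJ)/def2-SVP in the gas phase on the exo path, 16.3 kcal/mol, is higher than that on the endo path, 13.2 kcal/mol. The barrier in electronic energy above the separated molecules at ωB97M-V/def2-TZVP//B3LYP-D3(BJ)/def2-SVP in the gas phase of the endo path lies 3.1 kcal/mol below that of the exo path. As for the size of that gap, the blind forecast of 2.5 kcal/mol for the gap by which the endo path would lie below the other, both barriers taken in electronic energy above the separated molecules at ωB97M-V/def2-TZVP//B3LYP-D3(BJ)/def2-SVP in the gas phase, came out 0.6 kcal/mol too small, which counts as a hit. In the calculation, the endo path is favoured over the exo path, of the paths computed.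

Next we ask what sets the two saddle points apart, and for that we need one more convention: by bond order is meant the Wiberg bond order in the IAO basis, by charge the IAO charge, at B3LYP-D3(BJ)/def2-SVP. On where the saddle points sit along the way, the transition state is early in both paths. Going through the forming bonds and the four carbons at their ends, we find that the two paths are about the same in the share of its change in bond order that C6-C3 has made, the share of its change in bond order that C1-C9 has made, the charge on C6, the charge on C1, the charge on C3 and the charge on C9, all at the transition state.

Then the far side of the hill. For the products, the reaction energy in electronic energy between the separate, relaxed molecules of the two sides at ωB97M-V/def2-TZVP//B3LYP-D3(BJ)/def2-SVP in the gas phase on the endo path, -49.2 kcal/mol, is higher than that on the exo path, -51.2 kcal/mol.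

One more look, this time at the level of the geometries themselves: the barrier in electronic energy above the separated molecules at B3LYP-D3(BJ)/def2-SVP in the gas phase on the exo path, 9.2 kcal/mol, is higher than that on the endo path, 6.1 kcal/mol.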